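What the drawing gives for `C[C:3](C/[CH:1]=[CH:2]/N)=[C:6]=O>>C[C:3]12C[CH:1]1[CH:2](N)[C:6]2=O`: C2 carries an amino group, C3 carries a methyl group, and C6 carries a doubly bonded oxygen. This step is classed by the bonds that change in it: two carbon-carbon bonds form and two carbon-carbon double bonds become single bonds; the other members are steps that start from one molecule, taken from a public data set and computed anew, that share this pattern. Membership goes by the changing bonds and by which of them share an atom, not by what else the molecule bears; the largest member has 9 non-hydrogen atoms. The reactant is one open chain with an unsaturated unit at each end. One end is a ketene: C3 is double-bonded to C6, and C6 has no hydrogen. The other end is an enamine: C1 and C2 share a double bond, and each of them holds one hydrogen. A single methylene group links C3 to C1. C3-C1 forms across that link, and C2-C6 forms to join the enamine end to the ketene end. C3-C6 drops to a single bond, and C2-C1 drops to a single bond. At the saddle point the reacting atoms C1, C2, C3 and C6 form a ring of four atoms. The product is a fused bicyclic ketone. New in it are a three-membered ring of C1, C3 and the methylene carbon and a four-membered ring of C1, C2, C6 and C3, with the C3-C1 bond shared between them. C3 now bears four carbons and no hydrogen. In this class one molecule passes through the saddle point; level, geometries and harmonic frequencies: B3LYP-D3(BJ)/def2-SVP, gas phase; both barriers count from the minimum at the reactant end of the path. To the electronic barrier is added the change in zero-point energy, the energy that a molecule's vibrations keep even at absolute zero. This step has an electronic barrier of 27.9 kcal/mol; with zero-point energy it stands at 27.7 kcal/mol: a correction of -0.2 kcal/mol. 45 of this class's steps give a median correction of -1.7 kcal/mol; their middle four fifths span -2.5 kcal/mol to -0.2 kcal/mol; the step told here lies at the upper end of that range. The rule to carry over: electronic barrier less 1.7 kcal/mol gives the barrier with zero-point energy, within 1.5 kcal/mol for at least four in five counted steps. On this step the rule predicts 26.2 kcal/mol, the calculation finds 27.7 kcal/mol, 1.5 kcal/mol away, inside the margin.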